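The question is which bonds change in the step `C=[CH:2][N:3](O)C[CH:6]=[O:7]>>C=[CH:2][O:7][C@H:6]1C[N:3]1O`, and where its barrier stands among the steps of its class. N3-C6 and C2-O7 have to form, N3-C2 has to break, and C6-O7 drops to a single bond. Its class: steps of two public data sets, computed anew, in which bonds between the same elements form, break and change their order in the same pattern. The two sides are isomers: one molecule on each side, and every atom in both structures is drawn without a formal charge. The reactant holds no ring. N3 bears three groups: a hydroxyl group, a vinyl group bonded through its inner carbon C2, and a methylene carbon bonded in turn to the aldehyde carbon C6. C2 carries one hydrogen and a double bond to the terminal methylene carbon. C6 carries one hydrogen and a double bond to O7. Along the chain, N3 and C6 stand one methylene carbon apart. The hydroxyl group, the terminal methylene carbon and the methylene carbon between N3 and C6 stand outside the list of bonds that change. At the saddle point the reacting atoms N3, C6, O7 and C2 form a ring of four atoms. The product has a new three-membered ring of N3, C6 and the methylene carbon between them, closed by N3-C6. N3 keeps its hydroxyl group and now bears no vinyl group. C6 bears O7 and one hydrogen and is drawn as a stereocentre. O7 joins that ring to the vinyl group through the new bond C2-O7, which makes the product a vinyl ether. The geometries come from B3LYP-D3(BJ)/def2-SVP; the barriers, electronic energies in the gas phase, count from the minimum at the reactant end of the path. +0.7 kcal/mol: by so much this step's barrier moves from M06-2X/def2-TZVP, 75.1 kcal/mol, to ωB97M-V/def2-TZVP, 75.8 kcal/mol. That move has a median of -0.6 kcal/mol in its class (96 steps computed alike) and runs from -2.4 kcal/mol to +0.5 kcal/mol in eight of ten: this step lies over the upper end of that span. For a next step of this class computed alike: add the class's median to the barrier at M06-2X/def2-TZVP and allow for 1.8 kcal/mol: in eight of ten or more of these steps the sum lay that near the barrier at ωB97M-V/def2-TZVP. This step's own sum, 74.5 kcal/mol, misses its barrier at ωB97M-V/def2-TZVP by 1.3 kcal/mol: within the allowance; the allowance is the longer of the span's two sides, so a step beyond the span's nearer end can still lie within the allowance; with nothing added the two barriers lie 0.7 kcal/mol apart; this step is itself among the 96 steps counted.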